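`[CH:3]#[CH:9].c1cncc([S:7][OH:6])c1>>c1cncc([S@:7]([CH:9]=[CH2:3])=[O:6])c1`

`[CH:3]#[CH:9].COc1ccc([S:7][OH:6])cc1>>COc1ccc([S@:7]([CH:9]=[CH2:3])=[O:6])cc1`

Taken from left to right as drawn, each of the two reactions is a syn addition of a sulfenic acid to an alkyne over five centres, giving the vinyl sulfoxide.

The single change between the two structures is the group on S7: a 3-pyridyl group in the 3-pyridyl member, a 4-methoxyphenyl group in the 4-methoxyphenyl member. Each left-hand side holds two molecules: the alkyne, whose carbons C3 and C9 are joined by a triple bond and each carry one hydrogen, and the sulfenic acid, in which S7 is bonded to the varied group and to O6, and O6 carries H6. Each right-hand side is one molecule, the vinyl sulfoxide, in which S7 carries the varied group, O6 and C9, and the former H6 stands on C3. In both members the right-hand side has the bonds C9-S7 and C3-H6, which the left-hand side lacks, and O6-H6 is gone. C3-C9 is a double bond on the right-hand side, and the sulfur-oxygen bond is drawn double there and single on the left-hand side. On both sides of each reaction, the changed group is bonded directly to S7, an atom whose bonds change. In the 3-pyridyl member the ring nitrogen lies further off, separated by one ring carbon from the ring carbon bound to S7; in the 4-methoxyphenyl member the methoxy group lies further off, on the ring carbon opposite that one.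

Neither the level nor the medium changes: each number is a reaction energy at B3LYP-D3(BJ)/def2-SVP in the gas phase; the same structures, optimised at B3LYP-D3(BJ)/def2-SVP, are used for both kinds of energy, and the harmonic frequencies come from that level; two reaction energies within 1.0 kcal/mol of each other are too close to call; otherwise the more negative one is named as the lower; one definition serves both members: right-hand side less left-hand side, taken between the separate, relaxed molecules of the two sides; each free energy is that of ideal gases at 1 atm and 298.15 K; a product that is one molecule has less free motion than the two reactants had, and only the free energy counts that loss of entropy.

The reaction energies in electronic energy are -25.9 kcal/mol (the 3-pyridyl member) and -27.4 kcal/mol (the 4-methoxyphenyl member); the 4-methoxyphenyl member's reaction energy is the lower of the two, by 1.5 kcal/mol.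

In free energy the reaction energy of the 3-pyridyl member is -12.8 kcal/mol and that of the 4-methoxyphenyl member -14.1 kcal/mol; the 4-methoxyphenyl member's reaction energy is the lower of the two, by 1.3 kcal/mol.

The difference, the 4-methoxyphenyl member's reaction energy less the 3-pyridyl member's, is what a formal exchange would cost or give: the 4-methoxyphenyl member's reaction forwards together with the 3-pyridyl member's backwards.

The 3-pyridyl member's reaction energy shifts by +13.1 kcal/mol between electronic energy and free energy; the 4-methoxyphenyl member's shifts by +13.3 kcal/mol; with its sign, the difference is -1.5 kcal/mol before and -1.3 kcal/mol after the change, 0.2 kcal/mol apart.

Within the class (279 counted pairs from 200 reactions), 0.4 kcal/mol is the median size of a difference's change, 14.5 kcal/mol that of a reaction energy's shift; in eight pairs out of ten the change is 0.7 kcal/mol or less; for the 191 pairs that can be ranked in electronic energy, the ranking in free energy is the same in 178, reversed in none and too close to call in 13; this pair was itself counted for the class.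

Looking ahead to the next pair of this class, take the difference in free energy to be its value in electronic energy: within 0.7 kcal/mol of that value eight times out of ten; in 178 of the 191 ranked pairs the lower member stays the same; one reaction energy alone shifts by 14.5 kcal/mol in the median, at least double the 0.4 kcal/mol of a difference; what is measured is the change of the kind of energy, not the error of the harmonic treatment.

For this pair the rule is off by 0.2 kcal/mol, a miss within the 0.7 kcal/mol that covers eight pairs in ten; in electronic energy as in free energy, the lower reaction energy belongs to the 4-methoxyphenyl member.

How often such an estimate holds was counted on some computed cases of the class; for further cases it may hold less often.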